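Question: for the cycloaddition of `[CH2:5]=[CH:9]/[CH:1]=[CH:2]\C` with `C/[CH:6]=[CH:7]/[N+](=O)[O-]`, how high is the barrier at each level of theory applied to it, and how does each level differ from the one that gave the geometries?

At the saddle point the reacting atoms C1, C2, C7, C6, C5 and C9 form a ring of six atoms, and its shape is exo. The labelled equation is `C/[CH:2]=[CH:1]\[CH:9]=[CH2:5].C/[CH:6]=[CH:7]/[N+](=O)[O-]>>C[C@H:2]1[CH:1]=[CH:9][CH2:5][C@H:6](C)[C@H:7]1[N+](=O)[O-]`. The diene `C/[CH:2]=[CH:1]\[CH:9]=[CH2:5]` carries a methyl group on C2 and has a methylene end at C5. The nitroalkene `C/[CH:6]=[CH:7]/[N+](=O)[O-]` carries a methyl group on C6 and the nitro group on C7. Two bonds form: C5-C6 is a new bond, and C2-C7 is a new bond. Within the diene, C5-C9 drops to a single bond, C1-C2 drops to a single bond, and C9-C1 rises to a double bond. In the nitroalkene, C6-C7 drops to a single bond. The product `C[C@H]1C=CC[C@H](C)[C@H]1[N+](=O)[O-]` is a cyclohexene that bears the nitro group between the two carbons with methyl groups.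

The saddle point and the minima on both sides were optimised at B3LYP-D3(BJ)/def2-SVP; every other level is a single point on those geometries. A convention comes before any energy: unless something else is named, an energy here is an electronic energy at B3LYP-D3(BJ)/def2-SVP in the gas phase, and a barrier is counted from the separated molecules.

How high is the barrier at the geometry's own level, and what does the step release? The calculation finds a barrier in electronic energy above the separated molecules at B3LYP-D3(BJ)/def2-SVP in the gas phase that comes to 14.6 kcal/mol. Beside it stands a reaction energy of -45.5 kcal/mol in electronic energy between the separate, relaxed molecules of the two sides at B3LYP-D3(BJ)/def2-SVP in the gas phase.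

What results when the same functional is taken bare of its correction term? On the same geometries the outcome is a barrier in electronic energy above the separated molecules at B3LYP/def2-SVP//B3LYP-D3(BJ)/def2-SVP in the gas phase that comes to 25.8 kcal/mol. In electronic energy in the gas phase, the change from B3LYP-D3(BJ)/def2-SVP to B3LYP/def2-SVP//B3LYP-D3(BJ)/def2-SVP raises the barrier, counted from the separated molecules, by 11.2 kcal/mol.

What does the other basis set give? Here the computed value is a barrier in electronic energy above the separated molecules at B3LYP-D3(BJ)/def2-TZVP//B3LYP-D3(BJ)/def2-SVP in the gas phase that comes to 19.2 kcal/mol. In electronic energy in the gas phase, the change from B3LYP-D3(BJ)/def2-SVP to B3LYP-D3(BJ)/def2-TZVP//B3LYP-D3(BJ)/def2-SVP raises the barrier, counted from the separated molecules, by 4.6 kcal/mol.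

Next in the series of functionals, the energies on those geometries lead to a barrier in electronic energy above the separated molecules at PBE0-D3(BJ)/def2-SVP//B3LYP-D3(BJ)/def2-SVP in the gas phase that comes to 12.9 kcal/mol. In electronic energy in the gas phase, the change from B3LYP-D3(BJ)/def2-SVP to PBE0-D3(BJ)/def2-SVP//B3LYP-D3(BJ)/def2-SVP lowers the barrier, counted from the separated molecules, by 1.7 kcal/mol.

Two levels remain. For one of them, in electronic energy in the gas phase, the change from B3LYP-D3(BJ)/def2-SVP to ωB97X-D/def2-SVP//B3LYP-D3(BJ)/def2-SVP raises the barrier, counted from the separated molecules, by 4.0 kcal/mol. For the other, in electronic energy in the gas phase, the change from B3LYP-D3(BJ)/def2-SVP to ωB97M-V/def2-TZVP//B3LYP-D3(BJ)/def2-SVP raises the barrier, counted from the separated molecules, by 7.8 kcal/mol.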